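`CO[C:4]1=[C:1](O[Si](C)(C)C)[CH2:3][O:6][C:5](=O)[CH2:2]1`

A methoxy group sits on C4 and a trimethylsilyloxy group on C1, the two carbons of the ring's double bond, and these carbons flank the methylene carbons C2 and C3 in the reaction as drawn: `CO[C:4]1=[C:1](O[Si](C)(C)C)[CH2:3][O:6][C:5](=O)[CH2:2]1>>CO[C:4]([C:1](O[Si](C)(C)C)=[CH2:3])=[CH2:2].O=[C:5]=[O:6]`. The step drawn here, read from left to right, is a retro-hetero-Diels-Alder loss of carbon dioxide from a 3,6-dihydro-2-pyranone to a diene. The reactant is a six-membered ring of five carbons and one oxygen. C5 is the carbonyl carbon of a ring ester: it is bonded to C2 and O6, and its second oxygen stands outside the ring. O6 is also bonded to C3. Two bonds break, C2-C5 and C3-O6. C5 and its two oxygens make up carbon dioxide, `O=[C:5]=[O:6]`. O6-C5 rises to a double bond. Among the other four carbons, C2-C4 rises to a double bond, C1-C3 rises to a double bond, and C4-C1 drops to a single bond. C2 and C3 are the two methylene ends of the diene `C=C(OC)C(=C)O[Si](C)(C)C`. One level serves throughout, B3LYP-D3(BJ)/def2-SVP, and the energies are electronic; the zero of every barrier is the reactant at its lowest located minimum; the structures are the gas-phase ones throughout, and a solvent model is laid on them in single-point calculations. The barrier of this step is 30.3 kcal/mol in the gas phase, 27.4 kcal/mol in a conductor-like polarizable continuum model of toluene, a shift of -2.9 kcal/mol with the change of medium. In the class as counted, 493 steps, the barrier shifts by a median of -1.2 kcal/mol, in eight of ten steps by -2.2 kcal/mol to -0.4 kcal/mol; this step, itself counted, lies below that span. Turning to a further step of this class, take 1.2 kcal/mol off its barrier in the gas phase to estimate the one in the conductor-like model of toluene; the margin that goes with the estimate is 1.0 kcal/mol, the span's greatest distance from the median; the margin tells how well the one medium's barrier can stand in for the other's, nothing on the continuum model's accuracy; at 1.0 kcal/mol the margin is over half of the median's 1.2 kcal/mol: the rule says which way the barrier shifts rather than how far. Worked through for this step, 30.3 kcal/mol less 1.2 kcal/mol equals 29.1 kcal/mol; the calculation in the conductor-like model of toluene gives 27.4 kcal/mol, and that leaves 1.7 kcal/mol, outside the margin; with nothing taken off the gap would be 2.9 kcal/mol.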